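As drawn in `C[C:4]1=[CH:6][C:8](=O)[C@@:7]1(C)F>>C/[C:4]([CH:6]=[C:8]=O)=[C:7](/C)F`, C7 carries a methyl group and a fluorine atom, C4 carries a methyl group, C6 carries one hydrogen, and C8 is the carbonyl carbon. The reactant is a cyclobutenone, a four-membered carbocycle with one double bond between ring carbons and one ketone group in the ring. C7 is the only saturated ring carbon; it is bonded to both C4 and C8, and it is the one stereocentre as drawn. C4 and C6 share the ring double bond, and C6 joins that double bond to C8. Reading across the arrow atom by atom gives the changes. C8 and C7 are bonded in the reactant and unconnected in the product, so the C8-C7 bond breaks and the ring opens. C8 keeps its oxygen, and C8-C6 rises to a double bond, so C8 ends as the ketene carbon with double bonds to C6 and to oxygen. At the other end of the chain, C4-C7 rises to a double bond, which leaves C7 with three neighbours and removes its stereocentre. C6-C4 drops to a single bond, leaving C6 singly bonded to C4 and doubly bonded to C8. No hydrogen changes its carbon, and fluorine and both methyl groups stay on the atoms that held them. One molecule goes in and one comes out, so the step is an isomerisation: the ring carbons become an open chain running from C7 through C4 and C6 to C8, which ends in the ketene oxygen. How high is the barrier to this ring opening? Energies are electronic, at B3LYP-D3(BJ)/def2-SVP; the barrier is counted from the minimum at the reactant end of the path; each number in a solvent rests on single points at the gas-phase geometries and is set against the gas phase; 0.5 kcal/mol or less counts as about the same. The calculation places the ring opening at a barrier of 25.7 kcal/mol in the gas phase. The conductor-like model raises the barrier by 2.1 kcal/mol in acetonitrile and raises it by 1.1 kcal/mol in toluene. SMD raises the barrier by 2.4 kcal/mol in acetonitrile and raises it by 1.3 kcal/mol in toluene. For each solvent the two continuum models, the conductor-like one and SMD, give barriers within 0.5 kcal/mol of each other. By charge is meant the IAO charge. The labelled atoms are C4, C6, C7 and C8, the ring carbons as drawn: C8-C7 breaks, C8-C6 rises to a double bond, C4-C7 rises to a double bond and C6-C4 drops to a single bond. Signs aside, the labelled atoms bear about as much charge at the transition state as at the reactant end of the path. Take 100 steps computed alike whose labelled atoms bear about as much charge, signs aside, at the transition state: acetonitrile in the conductor-like model lowers the barrier in 51 of them, leaves it about the same in 33 and raises it in 16; this step is among the 16 with the higher barrier; in SMD acetonitrile raises this step's barrier.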